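A: Look at the groups in `C[NH:7][CH:2](C)[CH:4](C)[CH:5]=[O:3]>>C/[CH:4]=[CH:5]\[OH:3].C/[N:7]=[CH:2]/C`. N7 carries a methyl group and the hydrogen H7, and it is bonded to C2. C2 bears a methyl group of its own and is joined to C4. C4 also bears a methyl group, and it holds the aldehyde group, with C5 double-bonded to O3.

B: So nitrogen and the aldehyde oxygen stand at the two ends of a short chain. What has to change?

A: H7 passes from nitrogen to oxygen: O3-H7 forms and N7-H7 breaks. C2-C4 breaks as well, and the chain splits into two molecules. C2-N7 rises to a double bond, C5-C4 rises to a double bond, and C5-O3 drops to a single bond. The methyl groups stay where they are drawn.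

B: Where do the structures of this path come from?

A: The saddle point and the minima on both sides were optimised at B3LYP-D3(BJ)/def2-SVP in the gas phase. At the saddle point the reacting atoms H7, N7, C2, C4, C5 and O3 form a ring of six atoms. Every other level is a single point on those geometries.

B: Then three things are open. How high is the barrier, what is the reaction energy, and how far do these numbers differ from level to level?

A: Unless something else is named, an energy here is an electronic energy at B3LYP-D3(BJ)/def2-SVP in the gas phase, and a barrier is counted from the minimum at the reactant end of the path. For this step the calculation gives a 30.1 kcal/mol barrier in electronic energy above the minimum at the reactant end of the path at B3LYP-D3(BJ)/def2-SVP in the gas phase. The two ends of the path are separated by a 9.7 kcal/mol reaction energy in electronic energy between the minima at the two ends of the path at B3LYP-D3(BJ)/def2-SVP in the gas phase.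

B: Take the other levels one at a time. What does B3LYP/def2-SVP give?

A: The saddle point comes out with a 30.9 kcal/mol barrier in electronic energy above the minimum at the reactant end of the path at B3LYP/def2-SVP//B3LYP-D3(BJ)/def2-SVP in the gas phase. For the ends of the path there is a 7.0 kcal/mol reaction energy in electronic energy between the minima at the two ends of the path at B3LYP/def2-SVP//B3LYP-D3(BJ)/def2-SVP in the gas phase. Set against B3LYP-D3(BJ)/def2-SVP, B3LYP/def2-SVP//B3LYP-D3(BJ)/def2-SVP moves the barrier, counted from the minimum at the reactant end of the path, by 0.8 kcal/mol, which counts as about the same, both in electronic energy in the gas phase.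

B: What comes next, on the same structures?

A: Here the step has a 34.7 kcal/mol barrier in electronic energy above the minimum at the reactant end of the path at M06-2X/def2-TZVP//B3LYP-D3(BJ)/def2-SVP in the gas phase. Its two ends are separated by an 11.3 kcal/mol reaction energy in electronic energy between the minima at the two ends of the path at M06-2X/def2-TZVP//B3LYP-D3(BJ)/def2-SVP in the gas phase. Set against B3LYP-D3(BJ)/def2-SVP, M06-2X/def2-TZVP//B3LYP-D3(BJ)/def2-SVP raises the barrier, counted from the minimum at the reactant end of the path, by 4.7 kcal/mol, both in electronic energy in the gas phase.

B: And the remaining one, ωB97M-V/def2-TZVP?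

A: The same saddle point carries a 36.9 kcal/mol barrier in electronic energy above the minimum at the reactant end of the path at ωB97M-V/def2-TZVP//B3LYP-D3(BJ)/def2-SVP in the gas phase. The calculation places the ends of the path at a 12.6 kcal/mol reaction energy in electronic energy between the minima at the two ends of the path at ωB97M-V/def2-TZVP//B3LYP-D3(BJ)/def2-SVP in the gas phase. Set against B3LYP-D3(BJ)/def2-SVP, ωB97M-V/def2-TZVP//B3LYP-D3(BJ)/def2-SVP raises the barrier, counted from the minimum at the reactant end of the path, by 6.8 kcal/mol, both in electronic energy in the gas phase.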